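Which bonds change in the step `O=[C:1]1[CH2:3][C:8](C(F)F)=[C:5](Cl)[CH2:4][O:6]1>>O=[C:1]=[O:6].FC(F)[C:8](=[CH2:3])[C:5](Cl)=[CH2:4]`, and how high is its barrier?

In the reactant `O=[C:1]1[CH2:3][C:8](C(F)F)=[C:5](Cl)[CH2:4][O:6]1`, a difluoromethyl group sits on C8 and a chlorine atom sits on C5, and these two carbons share the ring double bond. C1 is a carbonyl carbon: it bears an exocyclic oxygen and is joined to the ring oxygen O6 and to the methylene carbon C3. C3 stands between C1 and C8. The second methylene carbon, C4, stands between C5 and O6. The drawn ring has six members: C1, C3, C8, C5, C4 and O6.

As drawn, from left to right, this step is a retro-hetero-Diels-Alder loss of carbon dioxide from a 3,6-dihydro-2-pyranone to a diene.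

Two single bonds of the ring break: C3-C1 and C4-O6. The ring opens at these two places into two fragments. One holds C1, O6 and the exocyclic oxygen; the other holds the four carbons C3, C8, C5 and C4, with their groups. In the oxygen-bearing fragment, O6-C1 rises to a double bond. In the carbon fragment, C3-C8 rises to a double bond and C5-C4 rises to a double bond, while C8-C5 drops to a single bond. The difluoromethyl group and the chlorine atom take part in no bond change as drawn, and each of the carbons C3 and C4 keeps its two hydrogen atoms.

What is new in the products is this: `O=[C:1]=[O:6]` is carbon dioxide, with C1 doubly bonded to both oxygens, and `[CH2:4]=[C:5](Cl)[C:8](=[CH2:3])C(F)F` is an open-chain diene with methylene ends at C3 and C4, joined through the single bond between the substituted carbons C8 and C5.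

In this class one molecule passes through the saddle point; level, geometries and harmonic frequencies: B3LYP-D3(BJ)/def2-SVP, gas phase; both barriers count from the reactant at its lowest located minimum. Added here is the change in zero-point energy, the energy that a molecule's vibrations keep even at absolute zero. This reaction's barrier: 46.0 kcal/mol in electronic energy, 43.4 kcal/mol with zero-point energy; the correction is -2.6 kcal/mol. 491 reactions of the class are counted: their median correction is -2.5 kcal/mol, and four of five run from -2.8 kcal/mol to -2.1 kcal/mol. Among these reactions a correction of -2.5 kcal/mol brought the electronic barrier to the one with zero-point energy, within a margin of 0.4 kcal/mol, in at least four cases in five. Here: 46.0 kcal/mol less 2.5 kcal/mol leaves 43.5 kcal/mol, against 43.4 kcal/mol computed: 0.1 kcal/mol apart, inside the margin.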